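The bonds to be made and broken are read from the drawn reaction, `[CH:8]#[N+:1][S-:2].C[C:9](c1cccnc1)=[CH2:5]>>C[C@:9]1(c2cccnc2)[S:2][N:1]=[CH:8][CH2:5]1`. The step drawn here, read from left to right, is a 1,3-dipolar cycloaddition of a nitrile sulfide to an alkene. The left side holds two molecules. The nitrile sulfide `[CH:8]#[N+:1][S-:2]` is a chain of three heavy atoms: C8 carries one hydrogen and a triple bond to N1, and N1, with a formal positive charge, is bonded to S2, which has a formal negative charge. The alkene `[CH2:5]=[C:9](C)c1cccnc1` has a terminal methylene carbon, C5, double-bonded to C9; C9 also carries a methyl group and a pyridine ring, attached at the ring position meta to the ring nitrogen. The right side holds one neutral molecule, `C[C@@:9]1(c2cccnc2)[CH2:5][CH:8]=[N:1][S:2]1`, with a five-membered ring of one sulfur, one nitrogen and three carbons. Two bonds form: C8-C5 joins the carbon end of the nitrile sulfide to the methylene carbon, and S2-C9 joins its sulfur end to the substituted alkene carbon. C8-N1 drops to a double bond, and C5-C9 drops to a single bond. The formal charges on N1 and S2 are gone. C9 is a stereocentre in the product, drawn as one enantiomer, with S2, C5, the methyl group and the pyridine ring as its four substituents. The energies are electronic, in the gas phase; both levels are run on one set of geometries, from B3LYP-D3(BJ)/def2-SVP; a reaction energy is the difference between the separate, relaxed molecules of the two sides. This step's reaction energy is -43.7 kcal/mol at B3LYP-D3(BJ)/def2-SVP and -40.7 kcal/mol at B3LYP-D3(BJ)/def2-TZVP; the shift is +3.0 kcal/mol. For this class (792 counted steps), the median shift is +3.6 kcal/mol, with eight of ten between +2.7 kcal/mol and +4.7 kcal/mol; this step, one of those counted, lies inside that span. Given a further step of the class, add 3.6 kcal/mol to the value at B3LYP-D3(BJ)/def2-SVP, and the result estimates its reaction energy at B3LYP-D3(BJ)/def2-TZVP, usually to within 1.1 kcal/mol (how far the span above reaches from its median); what the margin covers is the shift's spread among the counted steps, not the error of either level. For this step the rule yields -43.7 kcal/mol plus 3.6 kcal/mol, that is -40.1 kcal/mol, where B3LYP-D3(BJ)/def2-TZVP gives -40.7 kcal/mol; the difference, 0.6 kcal/mol, is inside the margin.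

How often such an estimate holds was counted on some computed cases of the class; for further cases it may hold less often.

B3LYP-D3(BJ)/def2-TZVP puts this step's reaction energy too high: on the same geometries ωB97M-V/def2-TZVP gives -50.7 kcal/mol.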